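`C[Si:7](C)(C)[CH2:3][C:9](C1CC1)=[O:1]>>C[Si:7](C)(C)[O:1][C:9](C1CC1)=[CH2:3]`

`CC(=O)[C:9](=[O:1])[CH2:3][Si:7](C)(C)C>>CC(=O)[C:9]([O:1][Si:7](C)(C)C)=[CH2:3]`

Read from left to right, both reactions drawn here are of one class: each is a 1,3-shift of a silyl group from carbon to oxygen.

One group separates the two structures: the substituent on C9 is a cyclopropyl group in the cyclopropyl member and an acetyl group in the acetyl member. The cyclopropyl group is a three-membered carbon ring, attached through one ring carbon. The acetyl group is a carbonyl carbon bearing a methyl group, attached through that carbonyl carbon. The reactant of the cyclopropyl member is a ketone; the reactant of the acetyl member is a diketone with its two carbonyl groups adjacent.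

The rest is shared. A trimethylsilyl group, silicon labelled Si7, sits on the methylene carbon C3; C3 is bonded to the carbonyl carbon C9, and C9 carries the carbonyl oxygen O1. In both reactions the Si7-O1 bond forms and the Si7-C3 bond breaks. C3-C9 rises to a double bond, and C9-O1 drops to a single bond.

Worth keeping straight: the varied group is bonded directly to C9, the middle atom of the three-atom chain of C3, C9 and O1. C9 keeps its three neighbours, and it is next to both atoms that trade the silicon.

Each product is a silyl enol ether: O1 carries the trimethylsilyl group, C3 is a terminal methylene, and C9 is the inner alkene carbon, still bearing its cyclopropyl or acetyl group.

At 1.0 kcal/mol or less a gap counts as too close to call; the two barriers have the same kind of zero: the reactant at its lowest located minimum; all barriers here are electronic energies from one level, B3LYP-D3(BJ)/def2-SVP; the energies in both media rest on the geometries optimised in the gas phase.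

For the cyclopropyl member the barrier in the gas phase is 34.1 kcal/mol, for the acetyl member it is 37.2 kcal/mol; the gap is 3.1 kcal/mol, and the lower barrier is the cyclopropyl member's.

In a conductor-like polarizable continuum model of acetonitrile the barrier is 35.9 kcal/mol for the cyclopropyl member and 37.6 kcal/mol for the acetyl member: the cyclopropyl member has the lower barrier, by 1.7 kcal/mol.

Between the gas phase and the conductor-like model of acetonitrile the two barriers move by +1.8 kcal/mol (the cyclopropyl member) and +0.4 kcal/mol (the acetyl member); the gap between the two, counted as the acetyl member's barrier less the cyclopropyl member's, changes from +3.1 kcal/mol to +1.7 kcal/mol, by 1.4 kcal/mol.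

Taking the counted pairs of the class together, 196 pairs of 185 reactions, barriers move by 0.8 kcal/mol in the median, gaps by 0.5 kcal/mol, each taken without its sign; in eight of ten pairs the gap moves by 0.9 kcal/mol at most; where the gap is called in the gas phase, in 127 pairs, the order holds in the conductor-like model of acetonitrile in 114, turns in none and is too close to call in 13; this pair is one of those counted.

Should a further pair of this class come up, the estimate of the gap in the conductor-like model of acetonitrile is the gap in the gas phase, to within 0.9 kcal/mol in eight cases of ten; against a gap's 0.5 kcal/mol, a barrier's own median move is 0.8 kcal/mol: more, but not twice as much; these numbers are on the change of medium alone, not on how true the continuum model is.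

With 1.4 kcal/mol, the move of this pair's gap lies beyond the allowance of 0.9 kcal/mol; the order of the two holds, with the cyclopropyl member the lower in the gas phase as in the conductor-like model of acetonitrile.

How often such an estimate holds was counted on some computed cases of the class; for further cases it may hold less often.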